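Which bonds have to be made and broken here? Take the drawing first: `CC/[CH:2]=[CH:9]/[CH+]/[CH:5]=[CH:3]/CC>>CC[C@@H:2]1[CH+:9]C=[CH:5][C@H:3]1CC`. One new bond forms, C2-C3, between the two chain ends that each carry an ethyl group. The drawing breaks no bond outright. C2-C9 drops to a single bond. C5-C3 drops to a single bond as well, and the bond between C5 and the central carbon of the chain rises to a double bond. The formal positive charge sits on the central carbon of the open chain, and on C9 in the product. The product is drawn with a five-membered ring. The step drawn here, read from left to right, is a 4 pi electrocyclic ring closure of a pentadienyl cation.

So how high is the climb to the saddle point? Is there one answer, or does it depend on the kind of energy you quote? And where do you start counting? Keep those questions apart, and begin with a convention: unless something else is named, an energy here is an electronic energy at ωB97M-V/def2-TZVP on geometries from B3LYP-D3(BJ)/def2-SVP in the gas phase, and a barrier is counted from the reactant at its lowest located minimum.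

Start from the bare electronic energy, where the calculation finds a barrier of 14.6 kcal/mol in electronic energy above the reactant at its lowest located minimum at ωB97M-V/def2-TZVP//B3LYP-D3(BJ)/def2-SVP in the gas phase. What happens when the vibrations enter? Include the zero-point energy and you have a barrier of 14.4 kcal/mol in electronic energy with zero-point energy above the reactant at its lowest located minimum at ωB97M-V/def2-TZVP//B3LYP-D3(BJ)/def2-SVP in the gas phase. Taken as a shift, going from electronic energy to electronic energy with zero-point energy at B3LYP-D3(BJ)/def2-SVP in the gas phase moves the barrier, counted from the reactant at its lowest located minimum, by 0.2 kcal/mol, which counts as about the same.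

Next is enthalpy. The enthalpy of activation is the enthalpy difference between the saddle point and the reactant, which is the electronic energy difference corrected for the zero-point and thermal motion of the nuclei. For this step you get a barrier of 13.7 kcal/mol in enthalpy above the reactant at its lowest located minimum at ωB97M-V/def2-TZVP//B3LYP-D3(BJ)/def2-SVP in the gas phase. Taken as a shift, going from electronic energy to enthalpy at B3LYP-D3(BJ)/def2-SVP in the gas phase moves the barrier, counted from the reactant at its lowest located minimum, by 0.9 kcal/mol, which counts as about the same.

Now free energy, the kind many of you will quote by habit. The computed value is a barrier of 14.8 kcal/mol in free energy (harmonic, 1 atm) above the reactant at its lowest located minimum at ωB97M-V/def2-TZVP//B3LYP-D3(BJ)/def2-SVP in the gas phase. As a shift, going from electronic energy to free energy (harmonic, 1 atm) at B3LYP-D3(BJ)/def2-SVP in the gas phase moves the barrier, counted from the reactant at its lowest located minimum, by 0.2 kcal/mol, which counts as about the same. What about the low modes? Their separate treatment gives a barrier of 14.7 kcal/mol in free energy (low modes after Grimme, 1 atm) above the reactant at its lowest located minimum at ωB97M-V/def2-TZVP//B3LYP-D3(BJ)/def2-SVP in the gas phase. And the standard state? With harmonic modes you now have a barrier of 14.8 kcal/mol in free energy (harmonic, 1 M) above the reactant at its lowest located minimum at ωB97M-V/def2-TZVP//B3LYP-D3(BJ)/def2-SVP in the gas phase. With the low modes treated separately, the figure is a barrier of 14.7 kcal/mol in free energy (low modes after Grimme, 1 M) above the reactant at its lowest located minimum at ωB97M-V/def2-TZVP//B3LYP-D3(BJ)/def2-SVP in the gas phase.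

That leaves the starting point. This step has one reacting molecule, so there are no partners to separate and no complex to count from. The path does begin at a minimum of its own, at its reactant end, and from there you read a barrier of 6.3 kcal/mol in electronic energy above the minimum at the reactant end of the path at ωB97M-V/def2-TZVP//B3LYP-D3(BJ)/def2-SVP in the gas phase.

Where does the step lead? The step shows a reaction energy of -10.5 kcal/mol in electronic energy between the minima at the two ends of the path at ωB97M-V/def2-TZVP//B3LYP-D3(BJ)/def2-SVP in the gas phase. The same step shows a reaction energy of -5.0 kcal/mol in electronic energy between the minima at the two ends of the path at B3LYP-D3(BJ)/def2-SVP in the gas phase.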